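As drawn, the reactant `CC([OH:3])C(C)O[N:6]=[O:1]` carries two functional groups on neighbouring carbons of a short chain, and each of these carbons also bears a methyl group. One carbon holds a free hydroxyl group, made of O3 and H3. The other holds a nitrite ester, in which an ester oxygen links the carbon to N6, and N6 is drawn with a double bond to the terminal oxygen O1. The product `CC1O[N:6]([OH:1])[O:3]C1C` is a ring of five atoms that contains the two carbons, the ester oxygen, N6 and O3, while N6 bears a hydroxyl group outside the ring. The labelled equation is `CC(O[N:6]=[O:1])C(C)[OH:3]>>CC1O[N:6]([OH:1])[O:3]C1C`. Reading the two structures against each other, O3-N6 forms, O1-H3 forms and O3-H3 breaks, and N6-O1 drops to a single bond. The reacting atoms O3, N6, O1 and H3 make up a ring of four atoms at the transition state.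

From the structures alone, the forecaster reasoned that a proton shift across four centres should be costly. It reasoned further that the closed ring should lie above the open reactant, since the double bond at nitrogen would be traded for single bonds. An energetically unfavourable step of this kind was expected to have a late transition state. On the sequence, the forecaster pictured O3 binding to N6 to polarise the system, and the proton was expected to move only afterwards, so that the path would run in two stages through one transition state. Within the proton transfer, the forecaster argued that the bond from O3 to H3 should weaken as O3 took on positive character, and that this would happen ahead of any bonding of H3 to O1. The combination of these features was expected to give a high barrier.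

Two conventions are needed to follow the path. For the energies, barriers are counted from the minimum at the reactant end of the path; unless something else is named they are given in electronic energy, in the gas phase, at B3LYP-D3(BJ)/def2-SVP. For the bonding, bond orders are Wiberg bond orders in the IAO basis and charges are IAO charges.

The place to look on the reactant side of the path is the four-atom ring, with the hydroxyl hydrogen still attached to its original oxygen: at 25% of the stretch of the path in which the bonds change the electronic energy at B3LYP-D3(BJ)/def2-SVP in the gas phase is 31.0 kcal/mol above the minimum at the reactant end of the path, with O3-N6 at 2.05 Å (bond order 0.17), O1-H3 at 1.65 Å (0.08), O3-H3 at 0.97 Å (0.78).

Where does the saddle point stand between the two ends? The calculation places it as follows: the transition state lies at 48% of the stretch of the path in which the bonds change. On its position, the blind forecast that the transition state would be late does not hold: judged by how far the bond changes have come, the transition state is central.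

The next thing to inspect is the same set of three contacts at the product end of the stretch, where the hydrogen has changed its partner: at 99% of the stretch of the path in which the bonds change the electronic energy at B3LYP-D3(BJ)/def2-SVP in the gas phase is 42.3 kcal/mol above the minimum at the reactant end of the path, with O3-N6 at 1.65 Å (bond order 0.79), O1-H3 at 0.98 Å (0.81), O3-H3 at 2.10 Å (0.04).

Do the bonds change in separate phases? On the shape of the path, the blind forecast that the path would run in two stages does not hold: along the path the bonds change in one stage. On the sequence within the proton transfer, the forecast that O3-H3 would change before O1-H3 along the path stays open: the calculation does not settle it.

How high is the top of this path? The calculation gives a barrier of 61.1 kcal/mol in electronic energy above the minimum at the reactant end of the path at B3LYP-D3(BJ)/def2-SVP in the gas phase. A single-point evaluation on the same geometries gives a barrier of 66.2 kcal/mol in electronic energy above the minimum at the reactant end of the path at ωB97M-V/def2-TZVP//B3LYP-D3(BJ)/def2-SVP in the gas phase. On the height, the blind forecast of 38.0 kcal/mol for the barrier in electronic energy above the minimum at the reactant end of the path at B3LYP-D3(BJ)/def2-SVP in the gas phase came out 23.1 kcal/mol too low.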